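`N#CC[N:5]=[N+:2]=[N-:9].COC[C:4]#[C:8]C`

Look at what sits on the reacting atoms. The azide carries a cyanomethyl group on N5, its substituted nitrogen, so a methylene stands between that nitrogen and the cyano group. N2 is the middle nitrogen of the azide, and N9 is the terminal one, bonded to N2 alone. On the alkyne, C4 carries a methoxymethyl group and C8 a plain methyl group. Neither alkyne carbon bears a hydrogen, so this is an internal alkyne with two different ends. The reaction as drawn is `N#CC[N:5]=[N+:2]=[N-:9].COC[C:4]#[C:8]C>>COC[c:4]1[n:5](CC#N)[n:2][n:9][c:8]1C`.

No metal appears in the scheme, and there are just these two partners. Two new bonds have to be made: N5 bonds to C4, and N9 bonds to C8. That closes a ring through N5, N2, N9, C8 and C4. The product is a five-membered ring, a triazole, with three nitrogens in a row and two carbons. No atom leaves, so the product holds every atom of both partners. N2 and N9 end up bare, while the three substituents stay where they were: cyanomethyl on N5, methoxymethyl on C4 and methyl on C8. The two ends of the triple bond differ, so two ring products can be drawn from these partners. The one in this step places the methoxymethyl carbon C4 next to the substituted nitrogen N5, right beside the cyanomethyl group, and the methyl-bearing carbon C8 next to N9. The question now is how high the pass to that ring is.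

Energies are electronic, at B3LYP-D3(BJ)/def2-SVP; the barrier is counted from the complex of the two partners; each number in a solvent rests on single points at the gas-phase geometries and is set against the gas phase; 0.5 kcal/mol or less counts as about the same. The calculation finds a barrier of 21.9 kcal/mol in the gas phase for this ring closure. With the conductor-like model, acetonitrile lowers the barrier by 0.2 kcal/mol; toluene lowers it by 0.1 kcal/mol: both count as about the same as in the gas phase. With SMD, acetonitrile lowers the barrier by 0.4 kcal/mol; toluene lowers it by 0.5 kcal/mol: both count as about the same as in the gas phase. The cyano group on the side chain of N5 stays intact through the step, and so does the methoxy group on the side chain of C4. Which of the two continuum models is used, the conductor-like one or SMD, moves the barrier by no more than 0.5 kcal/mol for either solvent. The charges are IAO charges. The labelled atoms are N5, N2 and N9 of the azide and C4 and C8 of the alkyne: N5-C4 and N9-C8 form at them, and C4-C8, N5-N2 and N2-N9 change in order as they become part of the aromatic ring. Signs aside, the labelled atoms bear 0.26 e less charge at the transition state than at the reactant end of the path. Of every 100 steps computed alike whose labelled atoms bear over 0.10 e less charge, signs aside, at the transition state, acetonitrile in the conductor-like model lowers the barrier in 31, leaves it about the same in 36 and raises it in 33: this step is one of the 36 with about the same barrier; in SMD acetonitrile leaves this step's barrier about the same.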